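How far along its path does the saddle point of this step lie, and does the step go with the other steps of its class in that respect? Drawn with labels on the reacting atoms, the step is `C/[N+:4]([CH2-:7])=[CH:3]/C#N.COC[CH:2]=[CH2:9]>>COC[C@@H:2]1[C@@H:3](C#N)[N:4](C)[CH2:7][CH2:9]1`. The ylide `C/[N+:4]([CH2-:7])=[CH:3]/C#N` brings three reacting atoms in a row: C3, N4 and C7. C3 bears one hydrogen and a cyano group, and it is double-bonded to N4. N4, in the middle, bears a methyl group and carries the formal positive charge. C7 is a methylene end and carries the formal negative charge. The alkene `COC[CH:2]=[CH2:9]` brings two reacting atoms, joined by the drawn double bond. C2 bears one hydrogen and a methoxymethyl group, whose oxygen stands one carbon away from C2. C9 is a terminal methylene end with two hydrogens. Among the carbons, then, C3 and C2 each bear a group other than hydrogen, while C7 and C9 bear hydrogens alone.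

As drawn, from left to right, this step is a 1,3-dipolar cycloaddition of an azomethine ylide to an alkene.

The product `COC[C@@H:2]1[C@@H:3](C#N)[N:4](C)[CH2:7][CH2:9]1` is a pyrrolidine, a saturated five-membered ring of four carbons and one nitrogen. Going round this ring from the nitrogen, the atoms are N4, C3, C2, C9 and C7. Two bonds form in the same step. C3-C2 forms between the carbon bearing the cyano group and the carbon bearing the methoxymethyl group. C7-C9 forms between the two methylene ends. C2-C9 drops to a single bond, and so does C3-N4. All the groups stay where they were drawn: the cyano group on C3, the methoxymethyl group on C2 and the methyl group on N4. The product carries no formal charge, and N4 is a neutral ring nitrogen bonded to C3, C7 and its methyl group. C2 and C3 are neighbours in the ring and each ends as a stereocentre with one hydrogen, whereas C7 and C9 are ring methylene carbons. The saddle point between the ylide and the alkene has the endo shape.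

Counted from the complex of the two partners, the energies are electronic, at B3LYP-D3(BJ)/def2-SVP in the gas phase; how far a bond has come is measured by the share made of its change in Wiberg bond order from end to end of the path. This step's barrier is 6.3 kcal/mol and its reaction energy -47.2 kcal/mol. At the saddle point C3-C2 measures 2.52 Å (bond order 0.23) and C7-C9 measures 2.28 Å (bond order 0.34). 28%: so far, on the mean, the two forming bonds have come at the saddle point; over 258 steps of the class, computed alike, the median is 27%, and the middle eight tenths run from 20% to 30%: this step lies inside that span. Of these steps the half with a reaction energy of -43.0 kcal/mol or under has its saddle points at a median of 26%, the other half at 27%: within a point of each other: in this class the two halves do not part; this step is of the more downhill half. Three classes, computed alike and ordered by their median reaction energies, each with that median and, behind it, the median of how far the bonds have come at its saddle points: this step's own class, 258 steps: -43.0 kcal/mol, 27%; 657 steps of the kind a 1,3-dipolar cycloaddition of a diazo compound to an alkene: -23.3 kcal/mol, 34%; 284 steps of the kind a four-electron ring opening of a 1-azetine: -6.2 kcal/mol, 46%. Eight of ten or more of the steps of this step's class keep within 7 points of its median; allow for as much on a next step of the class. B3LYP-D3(BJ)/def2-SVP puts this step's reaction energy too high: on the same geometries ωB97M-V/def2-TZVP gives -55.8 kcal/mol. At ωB97M-V/def2-TZVP the median reaction energy for this step's class would be about -52 kcal/mol in place of -43.0 kcal/mol. At ωB97M-V/def2-TZVP the median reaction energy for the 1,3-dipolar cycloaddition of a diazo compound to an alkene would be about -31 kcal/mol in place of -23.3 kcal/mol.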